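Start with what is drawn. The first molecule, `C[N+:7](=[CH2:2])[N-:5]C(=O)c1ccccc1`, has a bare methylene end, C2, double-bonded to N7. N7 carries a methyl group and the formal positive charge, and it is bonded to N5. N5 carries the formal negative charge and a benzoyl group, attached through the carbonyl carbon. The second molecule, `N#CC[C:8]#[CH:4]`, is a terminal alkyne: C4 bears a hydrogen, and C8 bears the cyanomethyl group, whose methylene stands between C8 and the cyano group.

C2 and N5 are the two ends that must bond to the alkyne carbons, and there are two ways to pair them. One is `C[N+:7](=[CH2:2])[N-:5]C(=O)c1ccccc1.N#CC[C:8]#[CH:4]>>C[N:7]1[CH2:2][CH:4]=[C:8](CC#N)[N:5]1C(=O)c1ccccc1`: C2-C4 forms and N5-C8 forms, giving `CN1CC=C(CC#N)N1C(=O)c1ccccc1`. This is the substituted carbon at nitrogen path. The other is `C[N+:7](=[CH2:2])[N-:5]C(=O)c1ccccc1.N#CC[C:8]#[CH:4]>>C[N:7]1[CH2:2][C:8](CC#N)=[CH:4][N:5]1C(=O)c1ccccc1`: C2-C8 forms and N5-C4 forms, giving `C[N:7]1[CH2:2][C:8](CC#N)=[CH:4][N:5]1C(=O)c1ccccc1`. This is the substituted carbon at carbon path. Each product holds a five-membered ring. On both paths C2-N7 drops to a single bond, and the triple bond of the alkyne ends as a double bond.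

The forecaster reasoned that the cyano group would shift the accepting orbital of the alkyne toward C4. It reasoned that the nucleophilic N5 would then bond there. The forecaster also argued that the cyanomethyl group on C8 would get in the way of the benzoyl group on N5. It thought that the bare methylene C2 would take that carbon with less trouble. The forecaster expected that the substituted carbon at carbon path would have the lower barrier.

For the energies from here on, unless the sentence names something else, read every energy as electronic energy at ωB97M-V/def2-TZVP on geometries from B3LYP-D3(BJ)/def2-SVP in the gas phase and every barrier as measured from the separated molecules. The blind forecast that the substituted carbon at carbon path would have the lower barrier does not hold: the barrier in electronic energy above the separated molecules at ωB97M-V/def2-TZVP//B3LYP-D3(BJ)/def2-SVP in the gas phase on the substituted carbon at nitrogen path, 10.4 kcal/mol, and that on the substituted carbon at carbon path, 10.9 kcal/mol, are about the same.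

Now the gap itself: the barrier in electronic energy above the separated molecules at ωB97M-V/def2-TZVP//B3LYP-D3(BJ)/def2-SVP in the gas phase of the substituted carbon at carbon path and that of the substituted carbon at nitrogen path lie 0.5 kcal/mol apart, which counts as about the same. The substituted carbon at nitrogen path and the substituted carbon at carbon path lie too close to name a winner. At the product end of the two paths, the reaction energy in electronic energy between the separate, relaxed molecules of the two sides at ωB97M-V/def2-TZVP//B3LYP-D3(BJ)/def2-SVP in the gas phase on the substituted carbon at nitrogen path, -63.7 kcal/mol, and that on the substituted carbon at carbon path, -63.0 kcal/mol, are about the same.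

Next, the transition states themselves. For what follows, the bond orders are of Wiberg's kind, in the IAO basis and the charges are IAO charges, at B3LYP-D3(BJ)/def2-SVP. The transition state is early in both paths, and the two paths are about the same in the mean share of their change in bond order that the two forming bonds have made and the charge on C2, all at the transition state.

What differs between the two structures? One thing is how evenly the two new bonds share the change: the synchronicity at the transition state of the substituted carbon at nitrogen path, 0.76, is smaller than that at the transition state of the substituted carbon at carbon path, 0.91. Now the charges, with the benzoyl-bearing nitrogen to begin with: the charge on N5 at the transition state of the substituted carbon at nitrogen path, -0.34 e, is more negative than that at the transition state of the substituted carbon at carbon path, -0.30 e. The two alkyne carbons appear as C4 with a charge of -0.24 e at the transition state of the substituted carbon at nitrogen path and C8 with a charge of 0.01 e. On the other path they appear as C4 with a charge of -0.16 e at the transition state of the substituted carbon at carbon path and C8 with a charge of -0.10 e.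

Last, a second pair of barriers for the same two saddle points: the barrier in electronic energy above the separated molecules at B3LYP-D3(BJ)/def2-SVP in the gas phase on the substituted carbon at carbon path, 6.2 kcal/mol, is higher than that on the substituted carbon at nitrogen path, 4.8 kcal/mol.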